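Seeing `O=[N+]([O-])c1cccc([C@H:6]2[CH:8]=[CH:5][CH2:3][S@:7](=O)[O:1]2)c1>>O=[N+]([O-])c1cccc(/[CH:6]=[CH:8]\[CH:5]=[CH2:3])c1.O=[S:7]=[O:1]`, the forecaster pictured a six-membered ring that opens at two bonds and lets go of a small molecule.

As drawn, from left to right, this step is a retro-hetero-Diels-Alder loss of sulfur dioxide from a sultine to a diene.

What can be read off the drawing alone? C6 carries the aryl ring with its nitro group and is bonded to O1. O1 is bonded to S7, S7 to C3, and C5 and C8 share the double bond of the ring. S7 also bears a second oxygen outside the ring. C3-S7 and C6-O1 break. C3-C5 and C8-C6 rise to double bonds, C5-C8 drops to a single bond, and O1-S7 rises to a double bond in the departing sulfur dioxide.

What has to be known beyond the drawing? Three things: the height of the climb, the lengths of the two breaking bonds at the saddle point, and the place of that saddle point between ring and fragments.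

On the height, the forecaster reasoned that the departing fragment would be a very stable small molecule, and it expected a barrier that heat alone could cross. For C3-S7 the forecaster reasoned that the bond was long and weak to begin with. It expected that bond to be close to broken at the transition state, with sulfur easily taking up the developing lone-pair character. C6-O1 was thought to be shorter and stronger at the outset, and it should be only partly stretched at that point. The forecaster judged that the aryl group on C6 would ease the loosening of this bond by spreading developing character into the ring and the neighbouring double bond. It assumed that the nitro group would keep the same bond from stretching too far. Overall the transition state should sit midway between ring and fragments.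

Energies need a convention before they can be compared: barriers are counted from the reactant at its lowest located minimum; unless something else is named they are given in electronic energy, in the gas phase, at PBE0-D3(BJ)/def2-TZVP//B3LYP-D3(BJ)/def2-SVP. This step's numbers are for its endo transition state. How far apart do the two ends of the step lie? The calculation gives a 10.4 kcal/mol reaction energy in electronic energy between the separate, relaxed molecules of the two sides at PBE0-D3(BJ)/def2-TZVP//B3LYP-D3(BJ)/def2-SVP in the gas phase. And how high is the pass between them? The climb to the saddle point comes to a barrier of 21.9 kcal/mol in electronic energy above the reactant at its lowest located minimum at PBE0-D3(BJ)/def2-TZVP//B3LYP-D3(BJ)/def2-SVP in the gas phase. The blind forecast of 28.0 kcal/mol for the barrier in electronic energy above the reactant at its lowest located minimum at PBE0-D3(BJ)/def2-TZVP//B3LYP-D3(BJ)/def2-SVP in the gas phase was 6.1 kcal/mol too high.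

A height says nothing about the shape of the pass, so the lengths come next. What does the sulfur side look like? The ring starts from a C3-S7 distance of 1.85 Å at the reactant end of the path, and the optimised saddle point has a C3-S7 distance of 2.23 Å at the transition state. The forecast of 2.55 Å for C3-S7 was 0.32 Å too long. What of the oxygen side? Here the ring starts from a C6-O1 distance of 1.44 Å at the reactant end of the path, and the saddle point has a C6-O1 distance of 2.00 Å at the transition state. The forecast of 2.05 Å for C6-O1 was 0.05 Å too long, which counts as a hit.

Does an intermediate lie between ring and fragments? The path runs in one stage.

Lengths are one measure and bond orders another: the charges are IAO charges and the bond orders are of Wiberg's kind, in the IAO basis, at B3LYP-D3(BJ)/def2-SVP. The carbon chain of the ring shows a bond order of 1.34 for C3-C5 at the transition state, a bond order of 1.35 for C8-C6 and a bond order of 1.49 for C5-C8. The link between oxygen and sulfur shows a bond order of 1.09 for O1-S7. How far have the two breaking bonds come? C3-S7 has covered 51% of the way to its product bond order, and C6-O1 has covered 61% of the way to its product bond order. On average the two breaking bonds stand at 56% of their change in bond order, and the calculation puts beside this a synchronicity of 0.91 at the transition state.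

Where, then, does the transition state stand between ring and fragments? The blind forecast that the transition state would be central holds: the transition state is central.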